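Let us begin with what is drawn on the board: `C=C[N:4]=[N+:5]=[N-:7].FC(F)(F)C[C:3]#[CH:6]>>C=C[n:4]1[n:5][n:7][cH:6][c:3]1CC(F)(F)F`. This is the trifluoromethyl member. Its azide, `C=C[N:4]=[N+:5]=[N-:7]`, carries a vinyl group on N4, the atom that will bond to the alkyne. In the alkyne, `[CH:6]#[C:3]CC(F)(F)F`, the terminal carbon C6 bears a hydrogen, and the internal carbon C3 bears a methylene group that ends in the trifluoromethyl group. Two bonds must form, N4-C3 and N7-C6. The fluoro member keeps the same azide and takes the alkyne `[CH:6]#[C:3]CF`, where a single fluorine stands on the methylene carbon in place of the trifluoromethyl group. So the one change sits on the carbon next to C3, an atom that gains a bond.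

What would one expect from these structures alone? The forecaster reasoned that the fluorine would stand closer to C3 and would act on the alkyne more strongly than the trifluoromethyl group. It reasoned that such withdrawal would lower the barrier a little for this regiochemistry. The forecaster also thought that the smaller fluoro arm would sit more comfortably near the vinyl group on N4. It concluded that the fluoro member would have the lower barrier by a small margin.

Here the level is ωB97M-V/def2-TZVP//B3LYP-D3(BJ)/def2-SVP in the gas phase, energies are told in electronic energy and a barrier is measured from the separated molecules, save where something else is named. On the ordering of the pair: the blind forecast that the fluoro member would have the lower barrier holds: the barrier in electronic energy above the separated molecules at ωB97M-V/def2-TZVP//B3LYP-D3(BJ)/def2-SVP in the gas phase for the trifluoromethyl member, 20.2 kcal/mol, is higher than that for the fluoro member, 19.0 kcal/mol. The blind forecast of 0.8 kcal/mol for the gap by which the fluoro member would lie below the other, both barriers taken in electronic energy above the separated molecules at ωB97M-V/def2-TZVP//B3LYP-D3(BJ)/def2-SVP in the gas phase, came out 0.4 kcal/mol too small, which counts as a hit. Set side by side in one clause, the barrier in electronic energy above the separated molecules at ωB97M-V/def2-TZVP//B3LYP-D3(BJ)/def2-SVP in the gas phase of the fluoro member lies 1.2 kcal/mol below that of the trifluoromethyl member.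

Now we go to the saddle point of each member. Bond orders are Wiberg bond orders in the IAO basis and charges are IAO charges, at B3LYP-D3(BJ)/def2-SVP. The transition state is early in both members. The group we changed stands on the carbon bonded to C3. The bond to ask about next is N4-C3, then N7-C6. At the transition state of the trifluoromethyl member, N7-C6 and N4-C3 are about equally far along. Placing the reacting atoms and both forming bonds of the pair next to each other, the two members are about the same in the share of its change in bond order that N4-C3 has made, the share of its change in bond order that N7-C6 has made, the charge on N4, the charge on N7, the charge on C3 and the charge on C6, all at the transition state.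

Where does the step end? The products are the triazoles `C=Cn1nncc1CC(F)(F)F` and `C=Cn1nncc1CF`, and the reaction energy in electronic energy between the separate, relaxed molecules of the two sides at ωB97M-V/def2-TZVP//B3LYP-D3(BJ)/def2-SVP in the gas phase for the trifluoromethyl member, -71.7 kcal/mol, is higher than that for the fluoro member, -73.4 kcal/mol.

Finally we put the barriers from the geometry calculation on the board beside these: the barrier in electronic energy above the separated molecules at B3LYP-D3(BJ)/def2-SVP in the gas phase for the fluoro member, 12.7 kcal/mol, is lower than that for the trifluoromethyl member, 13.9 kcal/mol.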